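`C/[N+:5]([CH2-:3])=[CH:6]\[C:1](C)=O.CC[C:2]#[C:4]C`

Bonds to make, by label: C6-C4 and C3-C2; bonds to break: none, as drawn in `C/[N+:5]([CH2-:3])=[CH:6]\[C:1](C)=O.CC[C:2]#[C:4]C>>CC[C:2]1=[C:4](C)[C@@H:6]([C:1](C)=O)[N:5](C)[CH2:3]1`. As drawn, from left to right, this step is a 1,3-dipolar cycloaddition of an azomethine ylide to an alkyne. In the ylide on the left, N5 carries the formal plus charge and a methyl group. C3 is a methylene end with the formal minus charge. C6, joined to N5 by a double bond, holds one hydrogen and an acetyl group whose carbonyl carbon is C1. The alkyne has two different ends: C2 bears an ethyl group and C4 bears a methyl group. As drawn, C6 pairs with the methyl-bearing C4, and C3 pairs with the ethyl-bearing C2. The triple bond C4-C2 drops to a double bond, and the double bond N5-C6 drops to a single bond. The product is a five-membered ring running N5, C3, C2, C4, C6 and back to N5, and it has no formal charges. In that ring C6 is a stereocentre, with its hydrogen and the acetyl group as its two substituents outside the ring. Barriers are heights above the separated molecules; a solvent model enters by single points alone, on the geometries optimised in the gas phase; barriers are told in electronic energy, at B3LYP-D3(BJ)/def2-SVP. This step has a barrier of 4.1 kcal/mol in the gas phase and one of 6.9 kcal/mol in a conductor-like polarizable continuum model of acetonitrile: a change of +2.8 kcal/mol. Among the steps counted for the class, 208 in all, a median shift of +2.6 kcal/mol is found, and a span of +1.9 kcal/mol to +3.3 kcal/mol for eight of ten; this step, itself not counted, lies within that span. As for a further step of this class, the barrier in the conductor-like model of acetonitrile is estimated as the one in the gas phase plus 2.6 kcal/mol, the margin being 0.7 kcal/mol, the span's greatest distance from the median; the margin takes up the spread of the shift: how near a continuum model comes to a real solvent is another matter. For the step at hand, 4.1 kcal/mol plus 2.6 kcal/mol gives 6.7 kcal/mol; in the conductor-like model of acetonitrile the calculation finds 6.9 kcal/mol; the two lie 0.2 kcal/mol apart, inside the margin; the barrier in the gas phase, left as it is, lies 2.8 kcal/mol from the value computed in the conductor-like model of acetonitrile.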